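Look at what the forecaster could see, and what it could not. It had the structures, the bonds that change, the level and the medium, and it had no number of the calculation. You stand where it stood, with this reaction: `C[C@@H:9]([NH:6]O)[CH:5](N)N>>C[CH2:9][C:5](N)(N)[NH:6]O`.

Read the left side. C5 carries two amino groups and H5. C9 carries a methyl group, a hydrogen and N6, and N6 bears a hydroxyl group. C5 and C9 are bonded to each other. What changes? C9-H5 forms, C5-N6 forms, C5-H5 breaks and C9-N6 breaks. H5 and N6 swap carbons, and the right side shows three nitrogens on C5.

What did the forecaster make of that? The forecaster pictured H5 and N6 trading places through a bridged arrangement of four centres, with both groups shared by C5 and C9 at once. What would that cost? The forecaster reasoned that two sigma bonds would be partly broken and that two new ones would be only partly formed. It reasoned that the migrating nitrogen would sit in a bridging position that its lone pair and its hydroxyl group would stabilise poorly. The forecaster judged that the amino groups on C5 and the methyl group on C9 would relieve little of this, and that the full cost would stand in the barrier.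

Where on the path should the saddle point lie? The forecaster reasoned that bond types would be roughly conserved and that the product would lie modestly below the reactant. The transition state should therefore sit near the middle of the path. And the lengths? The forecaster expected C9-H5 to be stretched beyond a normal carbon-hydrogen bond and expected C9-N6 to be lengthened, with H5 and N6 each roughly symmetric between the two carbons.

Now turn to the calculation. How high is the climb? Unless something else is named, an energy here is an electronic energy at B3LYP-D3(BJ)/def2-SVP in the gas phase, and a barrier is counted from the minimum at the reactant end of the path. The calculation gives a barrier of 94.2 kcal/mol in electronic energy above the minimum at the reactant end of the path at M06-2X/def2-TZVP//B3LYP-D3(BJ)/def2-SVP in the gas phase. A second functional yields a barrier of 93.4 kcal/mol in electronic energy above the minimum at the reactant end of the path at ωB97M-V/def2-TZVP//B3LYP-D3(BJ)/def2-SVP in the gas phase. Then comes a barrier of 86.2 kcal/mol in electronic energy above the minimum at the reactant end of the path at B3LYP-D3(BJ)/def2-SVP in the gas phase. The blind forecast of 65.0 kcal/mol for the barrier in electronic energy above the minimum at the reactant end of the path at B3LYP-D3(BJ)/def2-SVP in the gas phase lies 21.2 kcal/mol under the calculated value.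

And the two ends of the path? Here the calculation arrives at a reaction energy in electronic energy between the minima at the two ends of the path at B3LYP-D3(BJ)/def2-SVP in the gas phase that comes to -4.2 kcal/mol.

What does the saddle point look like? It has a single imaginary frequency of 999i cm-1, and the path runs in one stage. Take the hydrogen. The optimised structure has a C5-H5 distance of 1.11 Å at the reactant end of the path and a C5-H5 distance of 1.74 Å at the transition state. On the receiving carbon you find a C9-H5 distance of 1.10 Å at the product end of the path and a C9-H5 distance of 1.52 Å at the transition state. The forecast of 1.40 Å for C9-H5 is 0.12 Å shorter than the calculated value.

Now the nitrogen. The bond to C9 shows a C9-N6 distance of 1.47 Å at the reactant end of the path and a C9-N6 distance of 2.12 Å at the transition state. The forecast of 2.00 Å for C9-N6 is 0.12 Å shorter than the calculated value and counts as a hit. Its partner on the other carbon shows a C5-N6 distance of 2.69 Å and a C5-N6 distance of 1.50 Å at the product end of the path. At the transition state N6 sits less symmetrically than the forecaster expected, nearer to C9 than to C5.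

How far has each bond come? By bond order is meant the Wiberg bond order in the IAO basis, by charge the IAO charge. The bond order of C5-N6 at the transition state, 0.02, is smaller than that of C9-H5, 0.40. The bond order of C9-N6 at the transition state, 0.35, is larger than that of C5-H5, 0.21. H5 carries a charge of 0.09 e on H5 at the reactant end of the path and a charge of -0.14 e on H5 at the transition state. Look at the motion itself. Of the stretching of the four forming and breaking bonds in the imaginary mode, C9-H5 makes up 49%, and of the stretching of the four forming and breaking bonds in the imaginary mode, C5-H5 makes up 37%. Along the path C9-H5 changes before C5-N6.

Next, the progress of each bond. C9-H5 stands at 42% of its change in bond order at the transition state, and C5-H5 stands at 77% of its change in bond order. On the nitrogen's side, C9-N6 stands at 66% of its change in bond order, and C5-N6 stands at -1% of its change in bond order. The four forming and breaking bonds have made 46% of their change in bond order on average. The blind forecast that the transition state would be central holds: the saddle point is central.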